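`[CH:8]#[N+:6][CH2-:7].Brc1ccc([C:9]#[CH:5])cc1>>Brc1ccc([C:9]2=[CH:5][CH:8]=[N:6][CH2:7]2)cc1`

`[CH:8]#[N+:6][CH2-:7].COC(OC)[C:9]#[CH:5]>>COC(OC)[C:9]1=[CH:5][CH:8]=[N:6][CH2:7]1`

Each of the two reactions drawn here, read from left to right, is a 1,3-dipolar cycloaddition of a nitrile ylide to an alkyne.

Both reactions start from the same nitrile ylide, `[CH:8]#[N+:6][CH2-:7]`, in which C8 carries one hydrogen and is triply bonded to N6, N6 bears a formal positive charge, and C7 is a methylene end with a formal negative charge. The partner in each case is a terminal alkyne, whose triple bond joins C5, the carbon that carries a hydrogen, to C9. In the 4-bromophenyl member and the dimethoxymethyl member alike, two bonds form, C8-C5 and C7-C9, and none breaks as drawn. These new bonds tie the two ends of the ylide to the two alkyne carbons, and a five-membered ring closes through C9, C5, C8, N6 and C7. The one group that is changed stands directly on C9, an atom that takes a new bond. In the 4-bromophenyl member it is a benzene ring joined to C9, with a bromine atom at the position opposite that link. In the dimethoxymethyl member it is a single carbon bearing one hydrogen and two methoxy groups. Each product is a ring with no formal charges, drawn with C5-C9 as a double bond, a carbon-nitrogen double bond between C8 and N6, and C7 as a methylene between N6 and C9.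

One set of geometries, from B3LYP-D3(BJ)/def2-SVP, serves both kinds of energy, and the harmonic frequencies come from there too; at 1.0 kcal/mol or less a gap counts as too close to call; the numbers compared are barriers at B3LYP-D3(BJ)/def2-SVP in the gas phase; either member's barrier starts from the separated molecules; the zero-point-corrected energy is the electronic energy plus the zero-point energy of the harmonic vibrations.

In electronic energy, the 4-bromophenyl member has a barrier of 5.6 kcal/mol and the dimethoxymethyl member one of 3.5 kcal/mol; the dimethoxymethyl member's is the lower by 2.1 kcal/mol.

The 4-bromophenyl member comes to a barrier of 6.6 kcal/mol in the zero-point-corrected energy, the dimethoxymethyl member to one of 4.7 kcal/mol: the dimethoxymethyl member has the lower one, by 1.9 kcal/mol.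

The barriers move by +1.0 kcal/mol for the 4-bromophenyl member and by +1.2 kcal/mol for the dimethoxymethyl member between electronic energy and the zero-point-corrected energy; taken as the dimethoxymethyl member's barrier less the 4-bromophenyl member's, the gap is -2.1 kcal/mol in electronic energy and -1.9 kcal/mol in the zero-point-corrected energy, a move of 0.2 kcal/mol.

For the 136 pairs counted in this class, which 153 reactions make up, by size, the median move is 0.9 kcal/mol for a barrier and 0.2 kcal/mol for a gap, and eight gaps of ten move by 0.4 kcal/mol or less; where the gap is called in electronic energy, in 99 pairs, the order holds in the zero-point-corrected energy in 94, turns in none and is too close to call in 5; this pair is one of those counted.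

Should a further pair of this class come up, take the gap in electronic energy as the estimate of the gap in the zero-point-corrected energy, usually to within 0.4 kcal/mol; a single barrier is another matter: its median move, 0.9 kcal/mol, is at least twice the gap's, 0.2 kcal/mol; how true the harmonic treatment is lies outside these numbers.

Here the gap moves by 0.2 kcal/mol and so lies within the 0.4 kcal/mol that eight of ten keep; the order of the two holds, with the dimethoxymethyl member the lower in electronic energy as in the zero-point-corrected energy.

How often such an estimate holds was counted on some computed cases of the class; for further cases it may hold less often.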